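`CC/[CH:1]=[N+:5](/C)[O-:9].C[C:6]#[C:3]C(F)(F)F>>CC[C@@H:1]1[N:5](C)[O:9][C:3](C(F)(F)F)=[C:6]1C`

`CC/[CH:1]=[N+:5](/C)[O-:9].CS[C:3]#[C:6]C>>CC[C@H:1]1[N:5](C)[O:9][C:3](SC)=[C:6]1C`

As drawn, from left to right, either reaction is a 1,3-dipolar cycloaddition of a nitrone to an alkyne.

The nitrone is the same in both reactions: C1 carries an ethyl group and a hydrogen and is double-bonded to N5, N5 carries a methyl group and the formal plus charge, and O9 is bonded to N5 and has the formal minus charge. Each alkyne has a methyl group on C6, and C6 is triple-bonded to C3. The bond changes are the same for both, so I'll write them once. Two bonds form, C1-C6 and O9-C3, and nothing is drawn as breaking. C1-N5 drops to a single bond, and C6-C3 drops to a double bond. The one difference is the group on C3: the trifluoromethyl member has a trifluoromethyl group there, bound through its carbon, and the methylthio member has a methylthio group, bound through its sulfur. The changed group stands directly on a reacting atom, the one that forms the new bond to O9. Each product is a neutral five-membered ring. Going round it: C1, N5, O9, C3, C6, and back to C1, with the double bond between C3 and C6. N5 keeps its methyl group, C1 its ethyl group and C6 its methyl group.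

The zero of both barriers is the separated molecules; gaps of 1.0 kcal/mol or less are left uncalled; the geometries come from B3LYP-D3(BJ)/def2-SVP for both levels; the numbers compared are electronic energies in the gas phase.

For the trifluoromethyl member the barrier at B3LYP/def2-SVP is 16.5 kcal/mol, for the methylthio member it is 17.6 kcal/mol; the gap is 1.1 kcal/mol, and the lower barrier is the trifluoromethyl member's.

At B3LYP-D3(BJ)/def2-SVP one finds a barrier of 8.3 kcal/mol for the trifluoromethyl member and of 8.8 kcal/mol for the methylthio member; with 0.5 kcal/mol between the two, the barriers are too close to call.

From B3LYP/def2-SVP to B3LYP-D3(BJ)/def2-SVP the trifluoromethyl member's barrier moves by -8.2 kcal/mol and the methylthio member's by -8.8 kcal/mol; the methylthio member's barrier less the trifluoromethyl member's makes a gap of +1.1 kcal/mol before the change and of +0.5 kcal/mol after, a move of 0.6 kcal/mol.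

Over 334 counted pairs, made of 339 reactions of this class, a barrier's move has a median size of 7.4 kcal/mol, a gap's move one of 0.6 kcal/mol, and eight of ten gaps move by no more than 1.1 kcal/mol; the order that is called at B3LYP/def2-SVP, in 221 pairs, stands at B3LYP-D3(BJ)/def2-SVP in 190, is turned round in 2 and is too close to call in 29; this pair is among those counted.

With a further pair of the class in view, the gap at B3LYP/def2-SVP stands for the gap at B3LYP-D3(BJ)/def2-SVP, give or take 1.1 kcal/mol in eight cases of ten; the barriers themselves move at least twice as far: 7.4 kcal/mol in the median against 0.6 kcal/mol; these numbers are on the change of level alone, not on how true either level is.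

Here the gap moves by 0.6 kcal/mol, which is within the allowance of 1.1 kcal/mol; and the order that is called at B3LYP/def2-SVP cannot be called at B3LYP-D3(BJ)/def2-SVP.

How often such an estimate holds was counted on some computed cases of the class; for further cases it may hold less often.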